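`CO[C:8](=[CH2:2])[O:5][CH2:9][C:3](C(=O)N(C)C)=[CH2:7]>>CO[C:8]([CH2:2][CH2:7][C:3](C(=O)N(C)C)=[CH2:9])=[O:5]`

`CCC[C:3](=[CH2:7])[CH2:9][O:5][C:8](OC)=[CH2:2]>>CCC[C:3]([CH2:7][CH2:2][C:8](OC)=[O:5])=[CH2:9]`

Taken from left to right as drawn, the one reaction is a Claisen-type [3,3]-sigmatropic rearrangement of an allyl vinyl or allyl aryl ether, sulfide or amine and so is the other.

The dimethylcarbamoyl member and the propyl member run along the same chain of six atoms: C2, C8, O5, C9, C3, C7. On the left-hand side of each, O5 is an ether oxygen linking two carbons: C8, which carries a methoxy group and a double bond to the methylene end C2, and C9, a methylene joined to C3. C3 has a double bond to a second methylene end, C7. On the right-hand side of each stands a methyl ester, with C8 as its carbonyl carbon and O5 as its carbonyl oxygen. The bond C2-C7 is new on that side, and O5-C9 is lost. C8-O5 rises to a double bond and C2-C8 drops to a single bond. C9-C3 rises to a double bond and C3-C7 drops to a single bond, which leaves C9 as the methylene end of the alkene. The one group that changes is the group on C3: dimethylcarbamoyl in the dimethylcarbamoyl member, propyl in the propyl member. On both sides it sits on C3 itself, one of the atoms whose bonds change, with C7 and C9 as the neighbours of C3 in the chain.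

Lower means further towards the negative; at 1.0 kcal/mol or less apart, two reaction energies are too close to call; at neither level is a structure relaxed again: reactants and products stand as optimised at B3LYP-D3(BJ)/def2-SVP; what is compared throughout is the electronic reaction energy in the gas phase; both reaction energies are defined alike: the difference between the reactant and the product, each at its lowest located minimum, with the left-hand side subtracted.

At M06-2X/def2-TZVP, -36.4 kcal/mol is computed as the reaction energy of the dimethylcarbamoyl member, -34.6 kcal/mol as that of the propyl member, so that the dimethylcarbamoyl member lies 1.8 kcal/mol lower.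

The reaction energies at ωB97M-V/def2-TZVP are -39.1 kcal/mol (the dimethylcarbamoyl member) and -37.2 kcal/mol (the propyl member); the dimethylcarbamoyl member's reaction energy is the lower of the two, by 1.9 kcal/mol.

The difference, the propyl member's reaction energy less the dimethylcarbamoyl member's, is what a formal exchange would cost or give: the propyl member's reaction forwards together with the dimethylcarbamoyl member's backwards.

The dimethylcarbamoyl member's reaction energy shifts by -2.7 kcal/mol between M06-2X/def2-TZVP and ωB97M-V/def2-TZVP; the propyl member's shifts by -2.6 kcal/mol; the difference reads +1.8 kcal/mol at M06-2X/def2-TZVP and +1.9 kcal/mol at ωB97M-V/def2-TZVP and so changes by 0.1 kcal/mol.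

In this class, where 1,459 pairs of 1,490 reactions are counted, the median sizes are 2.6 kcal/mol for the shift of a reaction energy and 0.3 kcal/mol for the change of a difference; in eight pairs out of ten the change stays at 0.5 kcal/mol or less; ranking is possible at M06-2X/def2-TZVP for 1,037 pairs: at ωB97M-V/def2-TZVP the ranking comes out the same in 982, opposite in none, too close to call in 55; this pair was itself counted.

Looking ahead to the next pair of this class, the difference at ωB97M-V/def2-TZVP can be put equal to the one at M06-2X/def2-TZVP, a rule that is off by 0.5 kcal/mol or less eight times out of ten; in 982 of the 1,037 ranked pairs the lower member stays the same; the 0.3 kcal/mol of a difference compares with 2.6 kcal/mol for a reaction energy on its own: at least double; the counts compare one setting with the other and give no verdict on either level.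

This pair: a change of 0.1 kcal/mol in the difference, within the 0.5 kcal/mol that covers eight pairs in ten; the ranking is the same both times: the dimethylcarbamoyl member lies lower at M06-2X/def2-TZVP and at ωB97M-V/def2-TZVP.

How often such an estimate holds was counted on some computed cases of the class; for further cases it may hold less often.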